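The bonds to be made and broken in `C[C:8]#[N+:2][N-:9]c1ccccc1.CO[C:5]#[CH:7]>>CO[c:5]1[n:9](-c2ccccc2)[n:2][c:8](C)[cH:7]1` carry these labels: C8-C7 and N9-C5 form, and none breaks. As drawn, from left to right, this step is a 1,3-dipolar cycloaddition of a nitrile imine to an alkyne.

What are the two molecules on the left? The nitrile imine is an open chain of C8, N2 and N9. C8 carries a methyl group and is joined to N2 by a triple bond. N2 bears the formal plus charge. N9, joined to N2 by a single bond, bears the formal minus charge and a phenyl group. The alkyne is methoxyacetylene: a triple bond joins C5 to C7, C5 carries the methoxy group through its oxygen, and C7 carries a hydrogen.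

What stands on the right? The product is a single neutral molecule, a pyrazole, whose five-membered ring holds two adjacent nitrogens and three carbons.

Where do the new bonds run? C8-C7 joins the methyl-bearing carbon to the hydrogen-bearing carbon of the alkyne. N9-C5 joins the phenyl-bearing nitrogen to the methoxy-bearing carbon.

What becomes of the two triple bonds? C8-N2 and C7-C5, each triple on the left, are ring bonds of the pyrazole on the right.

One set of geometries, optimised at B3LYP-D3(BJ)/def2-SVP, serves both levels; electronic energies in the gas phase are used throughout; each reaction energy is taken between the separate, relaxed molecules of the two sides. For this step the calculation gives a reaction energy of -106.8 kcal/mol at B3LYP/def2-SVP and of -113.8 kcal/mol at B3LYP-D3(BJ)/def2-SVP; the shift is -7.0 kcal/mol. Over 384 counted steps of this class, the shift has a median of -7.7 kcal/mol, eight of ten from -9.7 kcal/mol to -5.3 kcal/mol; this step, one of those counted, lies inside that span. Given a further step of the class, the class's rule gives that step's reaction energy at B3LYP-D3(BJ)/def2-SVP as the one at B3LYP/def2-SVP less 7.7 kcal/mol, usually to within 2.4 kcal/mol, that span's farthest reach from its median; it is the shift's spread that the margin measures: how near either level comes to the true value is another matter. Worked on this step, -106.8 kcal/mol less 7.7 kcal/mol makes -114.5 kcal/mol; at B3LYP-D3(BJ)/def2-SVP the calculation gives -113.8 kcal/mol; the difference, 0.7 kcal/mol, is inside the margin.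

How often such an estimate holds was counted on some computed cases of the class; for further cases it may hold less often.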